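In `CN(C)C(=O)[CH:1]=[N+:3]=[N-:4].C[C:2]([N+](=O)[O-])=[CH2:6]>>CN(C)C(=O)[C@@H:1]1[N:3]=[N:4][C@@:2](C)([N+](=O)[O-])[CH2:6]1` two bonds have to be made, C1-C6 and N4-C2. No bond breaks outright. C1-N3 drops to a single bond, and C6-C2 drops to a single bond. N3-N4 is drawn as a double bond on both sides of the arrow, and the drawing alone shows no change there.

What does each partner bring? One partner is a diazo compound: C1 carries one hydrogen and the dimethylamide group, and the chain runs from C1 through N3 to N4. N3 bears the formal positive charge and N4 the formal negative charge. The other partner is an alkene: C2 carries a methyl group and the nitro group, and C6 is the methylene end.

Which end meets which? The product answers it. C1 joins C6, the methylene end, and N4 joins C2, the carbon with the methyl and nitro groups.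

What stands on the right of the arrow? A five-membered ring, running C1, N3, N4, C2, C6 and back to C1. N3 and N4 are joined by a double bond, and the other ring bonds are single. N3 and N4 carry no formal charge in the product, and the nitro group stays whole on C2. C1 and C2 are both stereocentres as drawn.

How does the ring close? Both new bonds belong to the same step, a cycloaddition with a single saddle point. At that saddle point the reacting atoms form a ring of five atoms, and the amide carbonyl group is s-cis to the reacting C1-N3 double bond.

How high is the barrier to this step?

No structure was relaxed in a solvent: each number there rests on single points at the gas-phase geometries and is set against the gas phase; energies are electronic, at B3LYP-D3(BJ)/def2-SVP, the barrier counted from the complex of the two partners; 0.5 kcal/mol or less counts as about the same. The calculation finds a barrier of 20.9 kcal/mol in the gas phase. With the conductor-like model, acetonitrile lowers the barrier by 4.3 kcal/mol; toluene lowers it by 2.2 kcal/mol. With SMD, acetonitrile lowers the barrier by 5.4 kcal/mol; toluene lowers it by 3.2 kcal/mol. The two continuum models part most for acetonitrile: SMD gives a barrier 1.1 kcal/mol lower than the conductor-like model.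

What happens at the reacting atoms on the way to the saddle point?

The charges are IAO charges. The labelled atoms are, as drawn, C1 with the dimethylamide group, N3 and N4 of the diazo unit, C2 with the methyl and nitro groups, and the methylene carbon C6; at them C1-C6 and N4-C2 form, C1-N3 and C6-C2 drop to a single bond, and N3-N4 is drawn double on both sides. The labelled atoms bear 0.31 e less charge, whatever its sign, at the transition state than at the reactant end of the path. Take 100 steps computed alike whose labelled atoms bear over 0.10 e less charge, signs aside, at the transition state: acetonitrile in the conductor-like model lowers the barrier in 31 of them, leaves it about the same in 36 and raises it in 33; this step is among the 31 with the lower barrier; in SMD acetonitrile lowers this step's barrier.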